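Let's begin with what the forecaster had in front of it: the structures, the two changing bonds, the level, the medium and the question asked. It had no number from the calculation. So what could it see? Here is the reaction, labels on the reacting atoms: `N(C)(C(=O)C[N:2](CCC[CH2:6][Br:9])Cc1ccc(cc1)OCc1cc(ccc1)Cl)C>>C(C(N(C)C)=O)[N+:2]1(Cc2ccc(cc2)OCc2cccc(Cl)c2)[CH2:6]CCC1.[Br-:9]`

Read left to right, the step is a cyclisation in which an amine displaces bromide from its own chain. Look at the labels. N2 carries three groups: a methylene bearing the dimethylamide group, a substituted benzyl group, and a four-carbon chain whose terminal carbon, C6, holds Br9. N2-C6 forms and C6-Br9 breaks. The product is drawn with a five-membered ring, a positive charge on nitrogen, and a separate bromide.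

How high should the barrier be? The forecaster reasoned that two neutral centres would turn into a separated cation and anion, and that nothing in the gas phase would shield the growing charges. It reasoned that closing the ring would cost little entropy, since only a few rotors in the tether would freeze. It thought the short tether would bend the angle at C6 somewhat. The forecaster judged N2 a weaker nucleophile than a simple trialkylamine, because the amide-bearing methylene would withdraw electron density. The forecaster expected the large polarizable framework to help with the charge separation, and it expected the amide carbonyl dipole to sit near the developing ammonium centre. Bromide should be a good leaving group, and the forecaster thought the C6-Br9 bond fairly weak. From all this the forecaster inferred one figure for the barrier.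

And the bonds? The forecaster expected C6-Br9 to be stretched well beyond its normal length, since much of the charge should have reached bromine at a late transition state. It reasoned that N2-C6 would be longer than a finished ammonium bond but well formed, and that the ring would keep it from being very short.

Now you can open the calculation. Coordinates and energies were produced by a neural network potential, OrbMol v2. Gas-phase free energy (1 atm, 298 K, low modes treated after Grimme) is meant, measured from the reactant-side minimum.

How high is the climb? The computation yields a 21.2 kcal/mol barrier. The blind forecast of 23.0 kcal/mol for the barrier proved 1.8 kcal/mol too high. Next comes a -4.9 kcal/mol reaction energy, from the first minimum to the last, the products staying together as an ion pair. The path was followed from one starting conformer.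

Now turn to the saddle point itself. The bond orders are of Wiberg's kind, computed with GFN2-xTB. There you find an N2-C6 bond order of 0.31 in the transition state and a C6-Br9 bond order of 0.57.

What about the lengths, taking the bond that forms? The optimised structure shows N2-C6 measuring 2.08 Å at the transition state. The forecast of 2.02 Å for N2-C6 turned out 0.06 Å too short. For comparison, you have N2-C6 of length 1.51 Å at the path's product end.

Then the bond that breaks. Here you start with C6-Br9 at 1.96 Å at the reactant end. Beside it stands C6-Br9 measuring 2.48 Å at the transition state. The forecast of 2.55 Å for C6-Br9 turned out 0.07 Å too long. The potential imitates ωB97M-V with def2-TZVPD.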